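`COC(=O)[CH:4]=[N+:3]=[N-:1].COC[CH:2]=[S:9]`

A: Which bonds have to be made, and which are given up, when C4-S9 and N1-C2 appear in this step?

B: Start from the drawing: `COC(=O)[CH:4]=[N+:3]=[N-:1].COC[CH:2]=[S:9]>>COC[C@@H:2]1[N:1]=[N:3][C@@H:4](C(=O)OC)[S:9]1`. The step drawn here, read from left to right, is a 1,3-dipolar cycloaddition of a diazo compound to a thiocarbonyl group. On the left stand two separate molecules. The diazo compound `COC(=O)[CH:4]=[N+:3]=[N-:1]` has a chain of C4, N3 and N1, drawn with a double bond C4-N3, a double bond N3-N1, a formal plus charge on N3 and a formal minus charge on N1. C4 bears one hydrogen and a methyl ester group. The thiocarbonyl partner `COC[CH:2]=[S:9]` has a double bond S9-C2, and C2 bears one hydrogen and a methoxymethyl group. On the right stands one molecule, `COC[C@@H:2]1[N:1]=[N:3][C@@H:4](C(=O)OC)[S:9]1`, a ring of five atoms: C2, N1, N3, C4 and S9. Two bonds form: C4-S9 joins the carbon end of the diazo compound to sulfur, and N1-C2 joins its terminal nitrogen to the thiocarbonyl carbon. No drawn bond breaks outright. C4-N3 drops to a single bond, and S9-C2 drops to a single bond. The formal charges on N3 and N1 are absent from the product. C2 and C4 are the two stereocentres of the product, each drawn with a defined configuration.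

The class is one in which two molecules become one; the level is B3LYP-D3(BJ)/def2-SVP in the gas phase, for geometries and harmonic frequencies too; both reaction energies are differences between the separate, relaxed molecules of the two sides, product side less reactant side. This step's reaction energy: -26.0 kcal/mol in electronic energy, -22.2 kcal/mol with zero-point energy; the correction is +3.8 kcal/mol. Every vibration keeps some energy even at absolute zero, its zero-point energy; where two molecules join, part of their translation and rotation turns into new vibrations, which add to the product side's zero-point energy. Leaving the class aside and counting all 22,029 computed steps in which two molecules become one, none larger than 28 non-hydrogen atoms, the corrections have their median at +4.5 kcal/mol; +3.4 kcal/mol to +5.6 kcal/mol holds four in five; where no class is known, add 4.5 kcal/mol to the electronic reaction energy and keep a margin of 1.1 kcal/mol. That count is mostly of cycloadditions, though, and a whole class of any kind can lie outside its margin. Within the class, over 71 counted steps, the correction has its median at +4.0 kcal/mol; +3.4 kcal/mol to +4.7 kcal/mol holds four of five; this step's own correction lies inside that range. Knowing the class sharpens the estimate: add 4.0 kcal/mol to the electronic reaction energy of a further step to reach the one with zero-point energy, margin 0.7 kcal/mol (how far that range reaches from its median); it is the correction's spread that the margin measures: how accurate the reaction energy is at this level is another matter. This step by the coarser rule: -21.5 kcal/mol, against -22.2 kcal/mol from the calculation, a gap of 0.7 kcal/mol, inside that rule's margin of 1.1 kcal/mol. By the class's median, -26.0 kcal/mol plus 4.0 kcal/mol, the estimate for this step is -22.0 kcal/mol: a gap of 0.2 kcal/mol to the computed -22.2 kcal/mol, inside the class's margin of 0.7 kcal/mol; of the two the class's rule lands nearer.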